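The first reactant, `O=C(c1ccc([C:9]#[N+:5][S-:8])cc1)C(F)(F)F`, carries a benzene ring with two substituents set para to each other. One is a trifluoroacetyl group, a ketone carbonyl whose carbon is joined to a carbon bearing three fluorines. The other is a chain of three atoms, C9, N5 and S8. C9 is bonded directly to the ring and joined to N5 by a triple bond; N5 bears a positive formal charge, and S8, at the terminus of the chain, a negative one. The second reactant, `[CH:6]#[C:2]Cl`, is a two-carbon alkyne: C2 bears the chlorine, C6 bears the hydrogen, and C6-C2 is drawn as a triple bond. The change as drawn is `O=C(c1ccc([C:9]#[N+:5][S-:8])cc1)C(F)(F)F.Cl[C:2]#[CH:6]>>O=C(c1ccc(-[c:9]2[n:5][s:8][c:2](Cl)[cH:6]2)cc1)C(F)(F)F`. As drawn, from left to right, this step is a 1,3-dipolar cycloaddition of a nitrile sulfide to an alkyne.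

Two bonds form, C9-C6 and S8-C2. C9 thus links to the carbon that bears hydrogen, and S8 links to the carbon that bears chlorine. The drawn product holds a five-membered ring in which one nitrogen and one sulfur are neighbours. C9-N5 and C6-C2 are drawn as triple bonds in the reactants and as ring bonds in the product. The trifluoroacetyl group appears unaltered on both sides of the drawing. Three matters remain open from the structures alone: where the transition state lies, how high the barrier stands, and how far apart the atoms of the new bonds are along the path.

For the energies, barriers are counted from the complex of the two partners; unless something else is named they are given in electronic energy, in the gas phase, at B3LYP-D3(BJ)/def2-SVP. Bond orders are Wiberg bond orders in the IAO basis.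

Where on the path does the transition state lie? The transition state comes at 21% of the stretch of the path in which the bonds change. Judged by how far the bond changes have come at the transition state, 18% on average (under 40% early, over 60% late), the transition state is early; the per cent of the stretch says where it lies on the way, which is another measure. The path runs in one stage.

How high is the barrier at that saddle point? The calculation gives a barrier of 14.8 kcal/mol in electronic energy above the complex of the two partners at B3LYP-D3(BJ)/def2-SVP in the gas phase. Beside it stands a barrier of 16.1 kcal/mol in electronic energy above the complex of the two partners at ωB97M-V/def2-TZVP//B3LYP-D3(BJ)/def2-SVP in the gas phase.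

What are the distances C9-C6 and S8-C2 just past the transition state? At 24% of the stretch of the path in which the bonds change the electronic energy at B3LYP-D3(BJ)/def2-SVP in the gas phase is 14.6 kcal/mol above the complex of the two partners, with C9-C6 at 2.26 Å (bond order 0.27), S8-C2 at 2.76 Å (0.23).

The same four atoms, C9, C6, S8 and C2, are the ones to look at next. At 76% of that stretch the energy is -40.4 kcal/mol, with C9-C6 at 1.58 Å (bond order 1.05), S8-C2 at 2.21 Å (0.87). The point at 76% of that stretch is not the path's end: its energy stands 38.5 kcal/mol above the minimum at the product end of the path. The calculation assigns the step a -78.9 kcal/mol reaction energy in electronic energy between the minima at the two ends of the path at B3LYP-D3(BJ)/def2-SVP in the gas phase. B3LYP-D3(BJ)/def2-SVP puts this step's reaction energy too high: on the same geometries ωB97M-V/def2-TZVP gives -88.7 kcal/mol.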